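Two aldehydes meet the same diene, `C=CC=C`. One member brings `O=CC(F)F`, the other brings `O=Cc1ccccc1Cl`. The reaction as drawn for the difluoromethyl member is `[CH2:4]=[CH:2][CH:5]=[CH2:6].FC(F)[CH:3]=[O:7]>>FC(F)[C@@H:3]1[CH2:4][CH:2]=[CH:5][CH2:6][O:7]1`. The carbonyl carbon C3 bonds to the diene end C4, the carbonyl oxygen O7 bonds to the other diene end C6, and a ring closes. So C4-C3 and C6-O7 form. In the same step C2-C5 rises to a double bond, while C3-O7, C4-C2 and C5-C6 each drop to a single bond. The one change sits on C3, an atom that gains a bond: the difluoromethyl group of one member stands where the other member has its 2-chlorophenyl group.

What should this change do to the barrier? The forecaster reasoned that the diene would donate electron density into the empty orbital of the carbonyl. It reasoned that the two fluorine atoms would pull electron density away and make the carbonyl carbon more electrophilic. The forecaster expected the aryl ring to conjugate with the carbonyl in the reactant and to give up part of that stabilization at the transition state. The forecaster expected the difluoromethyl member to have the lower barrier and put a figure on the gap.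

Unless something else is named, an energy here is an electronic energy at ωB97M-V/def2-TZVP on geometries from B3LYP-D3(BJ)/def2-SVP in the gas phase and a barrier is counted from the separated molecules. The blind forecast that the difluoromethyl member would have the lower barrier holds: the barrier in electronic energy above the separated molecules at ωB97M-V/def2-TZVP//B3LYP-D3(BJ)/def2-SVP in the gas phase for the difluoromethyl member, 19.5 kcal/mol, is lower than that for the 2-chlorophenyl member, 23.3 kcal/mol. On the size of the gap, the blind forecast of 5.0 kcal/mol for the gap by which the difluoromethyl member would lie below the other, both barriers taken in electronic energy above the separated molecules at ωB97M-V/def2-TZVP//B3LYP-D3(BJ)/def2-SVP in the gas phase, came out 1.2 kcal/mol too large, which counts as a hit.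

How far apart do the two barriers stand? The barrier in electronic energy above the separated molecules at ωB97M-V/def2-TZVP//B3LYP-D3(BJ)/def2-SVP in the gas phase of the difluoromethyl member lies 3.8 kcal/mol below that of the 2-chlorophenyl member.

Now the transition states. The group stands on C3, and C3 is one end of C4-C3. The bond to ask about is therefore C4-C3. C4-C3 at the transition state of the 2-chlorophenyl member, 2.09 Å, is longer than that bond at the transition state of the difluoromethyl member, 2.03 Å. Then comes the bond that closes the ring at the oxygen. C6-O7 at the transition state of the difluoromethyl member, 2.10 Å, is longer than that bond at the transition state of the 2-chlorophenyl member, 1.96 Å.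

Bond orders are Wiberg bond orders in the IAO basis, at B3LYP-D3(BJ)/def2-SVP. How far have the two forming bonds come? The mean share of their change in bond order that the two forming bonds have made at the transition state of the 2-chlorophenyl member, 44%, and that at the transition state of the difluoromethyl member, 39%, are about the same. As for where each saddle point stands on the path, the transition state of the difluoromethyl member is early, and the transition state of the 2-chlorophenyl member is central.

How evenly do the two bonds change? The synchronicity at the transition state of the 2-chlorophenyl member, 0.97, is larger than that at the transition state of the difluoromethyl member, 0.82. Within the 2-chlorophenyl member the two bonds can be set side by side: C4-C3 and C6-O7 are about equally far along at the transition state of the 2-chlorophenyl member.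

Where does each step end? The reaction energy in electronic energy between the separate, relaxed molecules of the two sides at ωB97M-V/def2-TZVP//B3LYP-D3(BJ)/def2-SVP in the gas phase for the 2-chlorophenyl member, -26.5 kcal/mol, is higher than that for the difluoromethyl member, -33.9 kcal/mol.

Does the C6-O7 distance at the transition state go along with the barrier in this pair?

In this pair the lower barrier in electronic energy above the separated molecules at ωB97M-V/def2-TZVP//B3LYP-D3(BJ)/def2-SVP in the gas phase goes with the longer C6-O7 distance at the transition state.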